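On seeing the structures, the forecaster thought at once of the nitrogen-nitrogen bond and of the negatively charged nitrogen beside it. The step is drawn as `C[N+:8](C)(C)[N-:9][C:1](=[O:4])[c:7]1ccc([N+](=O)[O-])cc1>>C[N:8](C)C.O=[N+]([O-])c1cc[c:7]([N:9]=[C:1]=[O:4])cc1`. The step drawn here, read from left to right, is a Curtius-type rearrangement of an N-acyl aminimide, the carbon group passing from the acyl carbon to nitrogen as the tertiary amine leaves.

The drawing can be read atom by atom. In the reactant, N9 carries the formal negative charge and is bonded to C1 and to N8. N8 carries the formal positive charge and three methyl groups. C1 is the carbonyl carbon: it is double-bonded to O4 and joined to C7, the ring carbon opposite the nitro group. On the right of the arrow stand trimethylamine and a ring that now carries its nitrogen, carbon and oxygen as a chain on C7. C7-N9 forms, while C7-C1 and N9-N8 break.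

The forecaster reasoned that N9 would become electron-deficient only as N8 departed. It concluded that migration of the ring and cleavage of the nitrogen-nitrogen bond would have to proceed together in a single transition state. The forecaster pictured C7 hovering between C1 and N9 at that point. It expected both old bonds to be partly broken and the new bond to be partly formed. The forecaster concluded that such a transition state should be called central, roughly midway between the two ends.

For the height of the barrier, the forecaster weighed two features of the groups. It argued that the amine should be a reasonable leaving group because it would depart as a neutral molecule. The forecaster judged that breaking a genuine nitrogen-nitrogen single bond would still cost real energy. It also reasoned that the ring would have to act as a nucleophile toward N9 through C7. The forecaster expected the nitro group to drain density from the ring and so to make that migration somewhat harder. The forecaster concluded with one figure for the barrier and one length for each of the two breaking bonds.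

The calculation locates a saddle point with a single imaginary frequency of 563i cm-1. The path has a single stage.

The bond from the acyl carbon to the ring comes first in the geometry. The structures give C7-C1 measuring 1.51 Å at the reactant end of the path, and the optimised saddle point has C7-C1 measuring 1.67 Å at the transition state. The forecast of 1.85 Å for C7-C1 came out 0.18 Å too long.

Next is the bond to the departing amine, which starts with N9-N8 measuring 1.46 Å at the reactant end of the path; the calculation then has N9-N8 measuring 2.16 Å at the transition state. The forecast of 1.95 Å for N9-N8 came out 0.21 Å too short.

The new bond is caught with C7-N9 measuring 1.87 Å, and the path ends with C7-N9 measuring 1.38 Å at the product end of the path.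

Lengths alone leave open how far each bond has travelled, and a second measure can be brought in here: by bond order is meant the Wiberg bond order in the IAO basis, by charge the IAO charge, at B3LYP-D3(BJ)/def2-SVP. The saddle point carries a C7-N9 bond order of 0.40 at the transition state, a C7-C1 bond order of 0.58 and an N9-N8 bond order of 0.27. C7-N9 has covered 36% of the way to its product bond order. C7-C1 has covered 40% of the way to its product bond order. N9-N8 has covered 72% of the way to its product bond order. On average the three forming and breaking bonds stand at 49% of their change in bond order. The blind forecast that the transition state would be central holds: this is a central transition state.

Within that central structure the bonds are still distinguishable. At the transition state, N9-N8 is further along than C7-C1, and the structure has a synchronicity of 0.77 at the transition state. In the motion across the saddle, N9-N8 makes up 46% of the stretching of the three forming and breaking bonds in the imaginary mode, and C7-N9 makes up 43% of the stretching of the three forming and breaking bonds in the imaginary mode. C7-C1 makes up 11% of the stretching of the three forming and breaking bonds in the imaginary mode.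

Around the acyl carbon, the same structure has a C1-N9 bond order of 1.64 at the transition state and a C1-O4 bond order of 1.68. The departing nitrogen can be followed by its charge, from 0.17 e on N8 at the reactant end of the path to -0.10 e on N8 at the transition state.

That leaves the energies. The level is ωB97M-V/def2-TZVP//B3LYP-D3(BJ)/def2-SVP in the gas phase and the energies are given in electronic energy, unless something else is named; a barrier is counted from the reactant at its lowest located minimum. Between the two sides of the arrow the calculation has a reaction energy in electronic energy between the separate, relaxed molecules of the two sides at ωB97M-V/def2-TZVP//B3LYP-D3(BJ)/def2-SVP in the gas phase that comes to -13.5 kcal/mol. Two continuum treatments can be set beside the isolated molecule. Going from the gas phase to the SMD (solvation model based on density) continuum model of acetonitrile at B3LYP-D3(BJ)/def2-SVP, in electronic energy, raises the barrier, counted from the reactant at its lowest located minimum, by 4.0 kcal/mol. Going from the gas phase to the SMD (solvation model based on density) continuum model of toluene at B3LYP-D3(BJ)/def2-SVP, in electronic energy, raises the barrier, counted from the reactant at its lowest located minimum, by 1.7 kcal/mol. For the height of the saddle across the functionals, keeping the structures of the saddle point and of the minima on both sides as B3LYP-D3(BJ)/def2-SVP gave them, the barrier in electronic energy above the reactant at its lowest located minimum in the gas phase is 37.5 kcal/mol at B3LYP-D3(BJ)/def2-SVP, 42.2 kcal/mol at M06-2X/6-311+G(d,p), 41.0 kcal/mol at PBE0-D3(BJ)/def2-SVP, 40.3 kcal/mol at ωB97X-D/6-311+G(d,p) and 41.2 kcal/mol at ωB97M-V/def2-TZVP. The blind forecast of 33.0 kcal/mol for the barrier in electronic energy above the reactant at its lowest located minimum at ωB97M-V/def2-TZVP//B3LYP-D3(BJ)/def2-SVP in the gas phase came out 8.2 kcal/mol too low.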